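`COC(=O)[C:2]1=[C:8](c2ccoc2)[C@@H:4]2CC[C@H:7]1[C:6]2=[O:9]`

The ester group, a methyl ester, sits on C2 and a furan ring sits on C8, and these two carbons are the ends of the alkene in the reactant. The carbonyl carbon of the ester group is bonded directly to C2. The furan ring is attached through a ring carbon that does not neighbour its oxygen. C8 is joined to C4 and C2 is joined to C7, so the alkene lies directly beside both bridgeheads. Each of C4 and C7 carries one hydrogen. A saturated two-carbon chain links them on one side, and on the other side the carbonyl carbon C6 links them, with O9 double-bonded to it. C6 has no hydrogen, and its only neighbours are C4, C7 and O9. The molecule is a bridged bicyclic ketone whose one-carbon bridge is C6. Neither the ester group nor the furan ring stands on a bond to C6; both sit on the alkene carbons next to the bridgeheads.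

The reaction as drawn is `COC(=O)[C:2]1=[C:8](c2ccoc2)[C@@H:4]2CC[C@H:7]1[C:6]2=[O:9]>>COC(=O)[C:2]1=[CH:7]CC[CH:4]=[C:8]1c1ccoc1.[C-:6]#[O+:9]`. As drawn, from left to right, this step is a cheletropic loss of carbon monoxide from a cyclic ketone to a diene.

C4-C6 breaks and C7-C6 breaks, so C6 leaves the ring with O9 as carbon monoxide. C4-C8 rises to a double bond, C2-C7 rises to a double bond, and C8-C2 drops to a single bond. C6-O9 is drawn double in the reactant and triple in the product. The ring that remains holds a conjugated diene with the ester group and the furan ring on its inner carbons.

From these structures alone, the forecaster reasoned that the step should release a great deal of energy. It reasoned that a bridged ketone would give way to a conjugated diene and a very stable small molecule. A step so strongly downhill should have an early transition state, with the diene unfinished and the two bonds to C6 only moderately stretched. The weak bridging bonds should also keep the barrier down. The forecaster pictured the electrons of the alkene pushing out the carbonyl bridge. Both bonds to C6 would then break in a single stage through one transition state. The forecaster argued that the substituents would add some asynchrony. The ester group on C2 should take up the partial allylic character that would develop as C4-C6 stretches. The furan ring on C8 should play the same part for C7-C6. The forecaster judged the ester group to be slightly the stronger influence, so C4-C6 should lengthen a little ahead of C7-C6.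

The path can now be followed from the reactant end, and the quantities to watch are the energy and the two bonds to C6. Unless something else is named, an energy here is an electronic energy at B3LYP-D3(BJ)/def2-SVP in the gas phase, and a barrier is counted from the minimum at the reactant end of the path. Bond orders are Wiberg bond orders in the IAO basis.

On the climb, the atoms to look at are C6 and the two bridgeheads. 24% into the stretch of the path in which the bonds change, the electronic energy at B3LYP-D3(BJ)/def2-SVP in the gas phase stands at 25.4 kcal/mol above the minimum at the reactant end of the path; C4-C6 is 1.89 Å long (bond order 0.67), C7-C6 is 1.76 Å long (0.76).

Where does the transition state lie? The transition state comes at 51% of the stretch of the path in which the bonds change. Regarding its position, the blind forecast that the transition state would be early does not hold: judged by how far the bond changes have come, the transition state is central.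

How high is the saddle point? The climb to it amounts to a barrier in electronic energy above the minimum at the reactant end of the path at B3LYP-D3(BJ)/def2-SVP in the gas phase that comes to 37.7 kcal/mol. Beside it stands a barrier in electronic energy above the minimum at the reactant end of the path at ωB97M-V/def2-TZVP//B3LYP-D3(BJ)/def2-SVP in the gas phase that comes to 39.0 kcal/mol. For the height of the climb, the blind forecast of 18.0 kcal/mol for the barrier in electronic energy above the minimum at the reactant end of the path at B3LYP-D3(BJ)/def2-SVP in the gas phase came out 19.7 kcal/mol too low.

Do the two bonds to C6 change together or one after the other? C4-C6 is half changed at 43% of the stretch of the path in which the bonds change; C7-C6 is half changed at 48% of that stretch. Concerning the sequence, the blind forecast that C4-C6 would change before C7-C6 along the path has the numbers leaning in its favour: they put C4-C6 ahead, though not by enough on every measure for a firm call. The forecast that the path would run in one stage holds: the path has a single stage.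

Past the saddle point, the next thing to look at is what remains of the two bonds to C6. 96% into the stretch of the path in which the bonds change, the electronic energy at B3LYP-D3(BJ)/def2-SVP in the gas phase stands at 24.5 kcal/mol above the minimum at the reactant end of the path; C4-C6 is 2.63 Å long (bond order 0.06), C7-C6 is 2.58 Å long (0.06). The point at 96% of that stretch is not the path's end: its energy stands 13.4 kcal/mol above the minimum at the product end of the path. The step carries a reaction energy of 11.1 kcal/mol in electronic energy between the minima at the two ends of the path at B3LYP-D3(BJ)/def2-SVP in the gas phase. The forecast that the step would release a great deal of energy does not hold at this level: the step is uphill in electronic energy.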